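`O=[S@@:9]1[CH2:7][CH:3]=[CH:6][C@H:5](Cc2ccccc2)[O:1]1>>O=[S:9]=[O:1].c1ccc(C/[CH:5]=[CH:6]/[CH:3]=[CH2:7])cc1`

`O=[N+]([O-])c1cccc([C@H:5]2[CH:6]=[CH:3][CH2:7][S@@:9](=O)[O:1]2)c1>>O=[N+]([O-])c1cccc(/[CH:5]=[CH:6]/[CH:3]=[CH2:7])c1.O=[S:9]=[O:1]`

Taken from left to right as drawn, the one reaction is a retro-hetero-Diels-Alder loss of sulfur dioxide from a sultine to a diene and so is the other.

The single change between the two structures is the group on C5: a benzyl group in the benzyl member, a 3-nitrophenyl group in the 3-nitrophenyl member. On the left-hand side of each reaction stands one molecule, a sultine: a six-membered ring of O1, S9, C7, C3, C6 and C5, with a second oxygen doubly bonded to S9 outside the ring and a double bond between C3 and C6. On the right-hand side stand two molecules, sulfur dioxide and a diene. Sulfur dioxide holds S9, O1 and the second oxygen; the diene is the chain C5, C6, C3, C7, with C7 as its methylene end. Two bonds break in both members: C7-S9 and C5-O1. In the diene, C7-C3 rises to a double bond, C6-C5 rises to a double bond and C3-C6 drops to a single bond; in sulfur dioxide, O1-S9 rises to a double bond. The changed group sits on C5, an atom whose bonds change, on both sides. On the left-hand side C5 is the ring carbon bonded to O1; on the right-hand side it is the diene carbon doubly bonded to C6. In the benzyl member a methylene carbon joins C5 to the phenyl ring, which stands one atom off C5. In the 3-nitrophenyl member the benzene ring is bonded directly to C5, and the nitro group stands on that ring, meta to the bond to C5.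

Both reaction energies are defined alike: the difference between the separate, relaxed molecules of the two sides, with the left-hand side subtracted; the four reaction energies are computed at B3LYP-D3(BJ)/def2-SVP for the gas phase; reactants and products keep the structures optimised at B3LYP-D3(BJ)/def2-SVP, where their harmonic frequencies are computed as well; lower means more negative or less positive, and a lower member is named only where the two differ by more than 1.0 kcal/mol; each free energy is that of ideal gases at 1 atm and 298.15 K; where one molecule becomes two, vibration is traded for the free motion of a further molecule, and the entropy so gained puts the reaction energy in free energy below the electronic one.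

The benzyl member's reaction energy in electronic energy amounts to 17.0 kcal/mol, the 3-nitrophenyl member's to 10.4 kcal/mol; the two differ by 6.6 kcal/mol, with the 3-nitrophenyl member the lower.

The benzyl member has a reaction energy of -0.8 kcal/mol in free energy, the 3-nitrophenyl member one of -6.2 kcal/mol: a difference of 5.4 kcal/mol, and the 3-nitrophenyl member lies lower.

Run the 3-nitrophenyl member's reaction forwards and the benzyl member's backwards, on paper: the energy of that exchange is the 3-nitrophenyl member's reaction energy less the benzyl member's.

As the kind of energy changes, the benzyl member's reaction energy shifts by -17.8 kcal/mol, the 3-nitrophenyl member's by -16.6 kcal/mol; that takes the difference from -6.6 kcal/mol to -5.4 kcal/mol: a change of 1.2 kcal/mol.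

For 240 pairs from 221 reactions of the class, the median sizes are 16.3 kcal/mol for the shift of a reaction energy and 0.4 kcal/mol for the change of a difference; in eight pairs out of ten the change stays at 0.7 kcal/mol or less; a lower member can be named in electronic energy in 132 pairs: in free energy the same member is lower in 121, the other in none, and the call is too close in 11; this pair is part of that count.

In the case of one more pair from this class, take the difference in free energy to be its value in electronic energy: within 0.7 kcal/mol of that value eight times out of ten; of the 132 ranked pairs the ranking survives in 121; single reaction energies are shifted at least twice as much, 16.3 kcal/mol against 0.4 kcal/mol in the median; what is measured is the change of the kind of energy, not the error of the harmonic treatment.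

Held against that rule, this pair's difference changes by 1.2 kcal/mol, outside the rule's 0.7 kcal/mol; and the 3-nitrophenyl member keeps the lower reaction energy from electronic energy to free energy.

How often such an estimate holds was counted on some computed cases of the class; for further cases it may hold less often.

The def2-SVP basis is too small for the bonds of oxidised sulfur. On the same geometries the more reliable ωB97M-V/def2-TZVP gives electronic reaction energies of +9.9 kcal/mol for the benzyl member and +5.5 kcal/mol for the 3-nitrophenyl member.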